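The step runs `C[C:7](=[CH2:8])[N-:4][N+:1]#[C:9]c1ccccn1>>C[C:7]1=[N:4][N:1]=[C:9](c2ccccn2)[CH2:8]1`. On the left, C9 carries a pyridine ring, attached through the ring carbon next to the ring nitrogen, and stands in a triple bond to N1. N1 bears a formal positive charge and is joined to N4, which bears a formal negative charge. N4 sits on C7, and C7 carries a methyl group and a double bond to C8, a methylene end. The open chain runs C9, N1, N4, C7, C8, with the pyridine ring on one terminus and the methylene end as the other.

On the right, the two termini are joined. C9-C8 forms, and it is the one bond drawn as new; nothing is drawn as breaking. N4-C7 rises to a double bond, C7-C8 drops to a single bond, and C9-N1 stands as a double bond in place of the triple one. The two formal charges are gone from the drawing. The product holds a ring of five atoms, with the methyl group and the pyridine ring as substituents on two ring carbons, and the methylene carbon lies between those two. The step drawn here, read from left to right, is a 1,5-electrocyclisation of an N-vinyl nitrile imine.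

Now the path from the open chain to the ring. The level is B3LYP-D3(BJ)/def2-SVP in the gas phase, the energies are given in electronic energy and a barrier is counted from the minimum at the reactant end of the path, unless something else is named. Charges are IAO charges and bond orders are Wiberg bond orders in the IAO basis. The path runs in one stage.

Where on that path does the transition state lie? The transition state comes at 30% of the stretch of the path in which the bonds change. The climb to it comes out as a 17.6 kcal/mol barrier at B3LYP-D3(BJ)/def2-SVP in the gas phase, in electronic energy, above the minimum at the reactant end of the path, and beside it stands a 14.3 kcal/mol barrier at ωB97M-V/def2-TZVP//B3LYP-D3(BJ)/def2-SVP in the gas phase, in electronic energy, above the minimum at the reactant end of the path.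

How far has the forming bond C9-C8 come at the transition state? At the transition state the forming bond stands at 25% of its change in bond order; under 40% counts as early and over 60% as late, so it is early; the per cent of the stretch measures something else, the place on the way.

At which place on the stretch does C9-C8 pass the middle of its change? C9-C8 has made half of its change by 49% of the stretch of the path in which the bonds change. Staying with C9-C8, the point at 51% of the stretch of the path in which the bonds change has an electronic energy at B3LYP-D3(BJ)/def2-SVP in the gas phase of 12.8 kcal/mol above the minimum at the reactant end of the path, with 2.17 Å for C9-C8 (bond order 0.57).

Then, for C9-C8 once more, the point at 95% of that stretch has an energy of -22.3 kcal/mol, with 1.69 Å for C9-C8 (bond order 0.94).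

The point at 95% of that stretch is not the path's end: its energy stands 21.2 kcal/mol above the minimum at the product end of the path. The step as a whole carries a reaction energy of -43.5 kcal/mol at B3LYP-D3(BJ)/def2-SVP in the gas phase, in electronic energy, between the minima at the two ends of the path. With the geometries unchanged, a better level, ωB97M-V/def2-TZVP, gives this step a reaction energy of -55.0 kcal/mol.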